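The question: which bonds change in `[CH2:5]=[N+:8]=[N-:9].CC(=O)[C:4](C)=[CH2:7]>>CC(=O)[C@:4]1(C)[N:9]=[N:8][CH2:5][CH2:7]1`, what barrier does this step have in two kinds of calculation, and what is to be allowed for on a next step of its class?

Two new bonds are needed: C5-C7 forms and N9-C4 forms. No bond breaks outright; C5-N8 drops to a single bond and C7-C4 drops to a single bond. As drawn, from left to right, this step is a 1,3-dipolar cycloaddition of a diazo compound to an alkene.

The first molecule is diazomethane. Its carbon, C5, bears two hydrogens and is doubly bonded to N8, the nitrogen in the middle, which carries a formal positive charge; N8 is doubly bonded to the terminal nitrogen N9, which carries a formal negative charge. The second molecule is a ketone with an alkene attached to its carbonyl carbon. The alkene joins C7, a methylene end with two hydrogens, to C4, which bears a methyl group and the acetyl group and has no hydrogen. The two molecules are joined end to end as drawn: the carbon of the diazo unit, C5, pairs with the methylene end C7, and the terminal nitrogen N9 pairs with C4, the carbon that carries the acetyl group.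

The product holds a new ring of five atoms, C4, N9, N8, C5 and C7, with a double bond between the two nitrogens and no formal charges. C5 and C7 are now ring methylene groups, and C4 is a drawn stereocentre bearing N9, C7, the methyl group and the acetyl group.

Counted from the separated molecules: electronic energies, gas phase, geometries from B3LYP-D3(BJ)/def2-SVP throughout. +4.0 kcal/mol: by so much this step's barrier moves from B3LYP-D3(BJ)/def2-SVP, 7.1 kcal/mol, to ωB97M-V/def2-TZVP, 11.1 kcal/mol. Its class, 633 steps computed alike, has a median of +4.0 kcal/mol for that change, with eight of ten from +3.2 kcal/mol to +5.8 kcal/mol: this step lies inside that span. In eight of ten or more of these steps the class's median, added to the barrier at B3LYP-D3(BJ)/def2-SVP, gave the barrier at ωB97M-V/def2-TZVP to within 1.8 kcal/mol: on a next step of the class computed alike allow for that much. For this step the sum is 11.1 kcal/mol and the barrier at ωB97M-V/def2-TZVP 11.1 kcal/mol: 0.0 kcal/mol apart, within the allowance.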